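Start with what is drawn. The alkene is `C=Cc1ccsc1`, labelled `c1cc([CH:1]=[CH2:8])cs1`. C1 carries the thiophene ring and one hydrogen; C8 is the free methylene end of the vinyl group. The oxidant is `CC(=O)OO`, labelled `C[C:9](=[O:5])[O:10][OH:7]`. Its carbon C9 carries a methyl group, the carbonyl oxygen O5 and the oxygen O10; O10 is joined to O7, and O7 carries the hydrogen H7. The products are the epoxide `c1cc([C@@H]2CO2)cs1` and the acid `CC(=O)O`.

The bookkeeping is short. O7 ends up in a three-membered ring. C8-O7 forms and C1-O7 forms. O7-O10 breaks. The hydrogen changes its oxygen: O7-H7 breaks and H7-O5 forms. C8-C1 and C9-O5 drop to single bonds, and C9-O10 rises to a double bond.

What would one say with only these drawings in hand? The forecaster reasoned that the thiophene ring feeds electron density into the double bond, so that the alkene should attack the oxygen readily. It expected the methyl group on the peracid to add nothing special. From this the forecaster expected an easy climb. The forecaster thought that oxygen transfer would come ahead of the move of the hydrogen. It reasoned that the hydrogen would let go of one oxygen and be caught by the other as a pair, with neither event preceding the other. The forecaster expected a release of energy and a reactive alkene, so the transition state should come early. The forecaster pictured a path in two stages through one transition state, since the hydrogen would trail the oxygen.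

Now to the computed path, with two conventions to settle beforehand. Throughout, by bond order is meant the Wiberg bond order in the IAO basis. For the heights, energies are given in electronic energy at B3LYP-D3(BJ)/def2-SVP in the gas phase, unless something else is named, and a barrier is counted from the complex of the two partners.

Look at the reactant end, and there at how close O7 stands to each carbon and whether the peroxide link is still whole: at 3% of the stretch of the path in which the bonds change the electronic energy at B3LYP-D3(BJ)/def2-SVP in the gas phase is 11.9 kcal/mol above the complex of the two partners, with C8-O7 at 2.29 Å (bond order 0.08), C1-O7 at 2.60 Å (0.05), H7-O5 at 1.74 Å (0.10), O7-H7 at 0.99 Å (0.75), O7-O10 at 1.51 Å (0.89).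

Where on this stretch is the top? In the calculation, the transition state lies at 30% of the stretch of the path in which the bonds change. The blind forecast that the transition state would be early holds: judged by how far the bond changes have come, the transition state is early.

The climb itself comes out as a barrier of 20.5 kcal/mol in electronic energy above the complex of the two partners at B3LYP-D3(BJ)/def2-SVP in the gas phase. A single-point energy on the same geometries gives a barrier of 30.2 kcal/mol in electronic energy above the complex of the two partners at ωB97M-V/def2-TZVP//B3LYP-D3(BJ)/def2-SVP in the gas phase. On the height of the climb, the blind forecast of 14.0 kcal/mol for the barrier in electronic energy above the complex of the two partners at B3LYP-D3(BJ)/def2-SVP in the gas phase was 6.5 kcal/mol too low.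

Which of the two new bonds to carbon gets there sooner? Along the path C1-O7 lags behind C8-O7. The peroxide link and the hydrogen can be set side by side in the same way: along the path O7-O10 changes before O7-H7. As for the two bonds of the hydrogen itself, the blind forecast that the two bonds would change together along the path holds: along the path H7-O5 and O7-H7 change together.

Next, go to the product end and look at where H7 now sits, at the distance between O7 and O10, and at the two sides of the new ring: at 97% of the stretch of the path in which the bonds change the electronic energy at B3LYP-D3(BJ)/def2-SVP in the gas phase is 22.3 kcal/mol below the complex of the two partners, with C8-O7 at 1.39 Å (bond order 0.98), C1-O7 at 1.81 Å (0.69), H7-O5 at 1.01 Å (0.69), O7-H7 at 1.58 Å (0.16), O7-O10 at 2.42 Å (0.02).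

That leaves the shape of the whole path: the blind forecast that the path would run in two stages does not hold: the path runs in one stage.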